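Let us put on the board what the forecaster could see, and what it could not. It had the two structures, the list of bonds that change, the level, the medium and the question. It had no number from any calculation.

The reactant is `C=CCOc1ccc(F)cc1`, with labels `F[c:5]1[cH:4][cH:6][c:12]([O:13][CH2:3][CH:7]=[CH2:8])[cH:2][cH:9]1`. An allyl group hangs on the ether oxygen O13 through the methylene carbon C3, and the fluorine stands on C5, across the ring from C12, the carbon that bears the oxygen. The product is `[CH2:3]=[CH:7][CH2:8][C@@H:6]1[CH:4]=[C:5](F)[CH:9]=[CH:2][C:12]1=[O:13]`. Reading the two drawings against each other, O13-C3 breaks and C6-C8 forms, so the allyl group leaves the oxygen and arrives at the ring carbon next to C12, now bound through its other end. Inside the allyl group C3-C7 rises to a double bond and C7-C8 drops to a single bond. C12-O13 rises to a double bond, which gives the carbonyl group of the product. The six atoms O13, C3, C7, C8, C6 and C12 make up the reacting ring, and the shape asked for is the chair.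

Now the reasoning from the structures alone. The forecaster reasoned that a shift through such a six-membered ring needs no separation of charge, and it thought that the intrinsic cost should therefore be that of a purely aliphatic relative. The forecaster argued that the ring gives up its sextet of electrons on the way to the dienone, so the barrier should stand above the aliphatic one. The forecaster judged that the fluorine on C5 would perturb the ring only weakly and should decide nothing. It expected a further small cost from the allyl conformers and from the lost conjugation between the oxygen lone pair and the ring. On the geometry, the forecaster pictured a breaking carbon-oxygen bond that would be stretched yet still holding. It expected the new carbon-carbon bond to be still long, and it reasoned that the ring's reluctance to give up its sextet would delay that bond. The forecaster concluded that the saddle point would be balanced between the two sides.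

We turn to the calculation, geometry first. It gives O13-C3 at 1.42 Å at the reactant end of the path, and on the other side C6-C8 at 1.57 Å at the product end of the path. Between these two ends the saddle point shows C6-C8 at 2.20 Å and O13-C3 at 2.14 Å at the transition state. As for the course of the path, the path runs in one stage, and along the path O13-C3 changes before C6-C8.

How far has each bond come at the top? A word on the measures: the bond orders are of Wiberg's kind, in the IAO basis and the charges are IAO charges, at B3LYP-D3(BJ)/def2-SVP. The calculation gives a bond order of 0.28 for O13-C3 at the transition state and a bond order of 0.37 for C6-C8. On the scale of progress, O13-C3 has made 70% of its change in bond order, while C6-C8 has made 39% of its change in bond order. For the pair, on average the two forming and breaking bonds stand at 55% of their change in bond order. The oxygen is worth a look as well: the calculation gives a charge of -0.33 e on O13 at the reactant end of the path and then a charge of -0.44 e on O13 at the transition state.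

Now we need the energies, and their convention: what follows is electronic energy at ωB97M-V/def2-TZVP on geometries from B3LYP-D3(BJ)/def2-SVP in the gas phase wherever nothing else is named, with each barrier counted from the reactant at its lowest located minimum. The calculation gives a barrier of 40.4 kcal/mol in electronic energy above the reactant at its lowest located minimum at ωB97M-V/def2-TZVP//B3LYP-D3(BJ)/def2-SVP in the gas phase. For the step as a whole it gives a reaction energy of 9.4 kcal/mol in electronic energy between the separate, relaxed molecules of the two sides at ωB97M-V/def2-TZVP//B3LYP-D3(BJ)/def2-SVP in the gas phase. How much does the choice of functional matter? By the calculation, the same saddle point gives a barrier in electronic energy above the reactant at its lowest located minimum in the gas phase of 34.4 kcal/mol at B3LYP-D3(BJ)/def2-SVP, 41.8 kcal/mol at M06-2X/def2-TZVP, 37.6 kcal/mol at PBE0-D3(BJ)/def2-SVP, 40.3 kcal/mol at ωB97X-D/def2-TZVP and 40.4 kcal/mol at ωB97M-V/def2-TZVP. For the medium, going from the gas phase to a conductor-like polarizable continuum model of acetonitrile at B3LYP-D3(BJ)/def2-SVP, in electronic energy, lowers the barrier by 1.7 kcal/mol.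

That leaves the guesses, one by one. On the height: the blind forecast of 33.0 kcal/mol for the barrier in electronic energy above the reactant at its lowest located minimum at ωB97M-V/def2-TZVP//B3LYP-D3(BJ)/def2-SVP in the gas phase came out 7.4 kcal/mol too low. On the forming bond: the blind forecast of 2.22 Å for C6-C8 at the transition state came out 0.02 Å too long, which counts as a hit. On the breaking bond: the forecast of 1.95 Å for O13-C3 came out 0.19 Å too short. On the place of the saddle point along the path: the blind forecast that the transition state would be central holds: the saddle point is central.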